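In `Fc1cc(F)cc([C:10](=[CH2:7])/[CH:5]=[CH:9]\[CH:8]=[CH:1]/[CH3:6])c1>>Fc1cc(F)cc(/[C:10]([CH3:7])=[CH:5]/[CH:9]=[CH:8]\[CH:1]=[CH2:6])c1`, C7 on the left side is a methylene end bonded to C10, and C10 also bears the difluorophenyl ring. At the other end of the chain, C6 is a methyl carbon bonded to C1, and C5, C9 and C8 lie between C10 and C1. On the right side, C7 is a methyl carbon on C10 and C6 is a methylene end on C1. The H6-C6 bond breaks and the H6-C7 bond forms. As drawn, C10-C7, C9-C5 and C1-C8 each drop to a single bond, while C5-C10, C8-C9 and C6-C1 each rise to a double bond. The step drawn here, read from left to right, is a [1,7]-sigmatropic hydrogen shift.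

The forecaster reasoned that the cis central double bond would let the two chain ends approach. It pictured the chain coiling into a helix that would pass H6 from one end to the other. It thought the chain should twist readily enough to bring those ends together. The forecaster argued that the trisubstituted double bond at C10 of the product would stabilise it, and that the bare terminal vinyl group would destabilise it. It judged that the two effects would nearly cancel. It expected a weakly downhill step because the more substituted double bond should gain a little more than the terminal vinyl group would lose.

For the energies, the level is ωB97M-V/def2-TZVP//B3LYP-D3(BJ)/def2-SVP in the gas phase and the energies are given in electronic energy, unless something else is named; a barrier is counted from the reactant at its lowest located minimum. The calculation places the saddle point at a barrier of 26.2 kcal/mol in electronic energy above the reactant at its lowest located minimum at ωB97M-V/def2-TZVP//B3LYP-D3(BJ)/def2-SVP in the gas phase. On the height of this climb, the blind forecast of 26.0 kcal/mol for the barrier in electronic energy above the reactant at its lowest located minimum at ωB97M-V/def2-TZVP//B3LYP-D3(BJ)/def2-SVP in the gas phase came out 0.2 kcal/mol too low, which counts as a hit.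

With zero-point energy included, the saddle point stands at a barrier of 23.9 kcal/mol in electronic energy with zero-point energy above the reactant at its lowest located minimum at ωB97M-V/def2-TZVP//B3LYP-D3(BJ)/def2-SVP in the gas phase. The enthalpy scale gives a barrier of 22.9 kcal/mol in enthalpy above the reactant at its lowest located minimum at ωB97M-V/def2-TZVP//B3LYP-D3(BJ)/def2-SVP in the gas phase. The free energy of activation is the difference in free energy between the saddle point and the reactant minimum, with the thermal and vibrational terms included. The harmonic treatment comes to a barrier of 25.8 kcal/mol in free energy (harmonic, 1 atm) above the reactant at its lowest located minimum at ωB97M-V/def2-TZVP//B3LYP-D3(BJ)/def2-SVP in the gas phase. The change of standard state brings a barrier of 25.8 kcal/mol in free energy (harmonic, 1 M) above the reactant at its lowest located minimum at ωB97M-V/def2-TZVP//B3LYP-D3(BJ)/def2-SVP in the gas phase. Turning to the low modes, the calculation arrives at a barrier of 25.2 kcal/mol in free energy (low modes after Grimme, 1 atm) above the reactant at its lowest located minimum at ωB97M-V/def2-TZVP//B3LYP-D3(BJ)/def2-SVP in the gas phase. The change of standard state then brings a barrier of 25.2 kcal/mol in free energy (low modes after Grimme, 1 M) above the reactant at its lowest located minimum at ωB97M-V/def2-TZVP//B3LYP-D3(BJ)/def2-SVP in the gas phase.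

The barrier can also be followed across methods. With the saddle point and the minima on both sides kept as optimised at B3LYP-D3(BJ)/def2-SVP, the barrier in electronic energy above the reactant at its lowest located minimum in the gas phase comes to 19.7 kcal/mol at B3LYP-D3(BJ)/def2-SVP, 22.1 kcal/mol at B3LYP/6-31G(d), 21.8 kcal/mol at B3LYP-D3(BJ)/def2-TZVP, 22.2 kcal/mol at ωB97X-D/def2-SVP and 26.2 kcal/mol at ωB97M-V/def2-TZVP. Going from B3LYP-D3(BJ)/def2-SVP to B3LYP/6-31G(d)//B3LYP-D3(BJ)/def2-SVP, in electronic energy in the gas phase, raises the barrier, counted from the reactant at its lowest located minimum, by 2.4 kcal/mol. Going from B3LYP-D3(BJ)/def2-SVP to B3LYP-D3(BJ)/def2-TZVP//B3LYP-D3(BJ)/def2-SVP, in electronic energy in the gas phase, raises the barrier, counted from the reactant at its lowest located minimum, by 2.1 kcal/mol. Going from B3LYP-D3(BJ)/def2-SVP to ωB97X-D/def2-SVP//B3LYP-D3(BJ)/def2-SVP, in electronic energy in the gas phase, raises the barrier, counted from the reactant at its lowest located minimum, by 2.5 kcal/mol.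

Continuum treatments of two solvents close the survey. Going from the gas phase to a conductor-like polarizable continuum model of acetonitrile at B3LYP-D3(BJ)/def2-SVP, in electronic energy, moves the barrier, counted from the reactant at its lowest located minimum, by 0.0 kcal/mol, which counts as about the same, and going from the gas phase to the SMD (solvation model based on density) continuum model of acetonitrile at B3LYP-D3(BJ)/def2-SVP, in electronic energy, moves the barrier, counted from the reactant at its lowest located minimum, by 0.4 kcal/mol, which counts as about the same. Going from the gas phase to a conductor-like polarizable continuum model of toluene at B3LYP-D3(BJ)/def2-SVP, in electronic energy, moves the barrier, counted from the reactant at its lowest located minimum, by 0.0 kcal/mol, which counts as about the same, and going from the gas phase to the SMD (solvation model based on density) continuum model of toluene at B3LYP-D3(BJ)/def2-SVP, in electronic energy, moves the barrier, counted from the reactant at its lowest located minimum, by 0.4 kcal/mol, which counts as about the same.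

The step then reaches its product. The geometry optimisation itself has a -1.8 kcal/mol reaction energy in electronic energy between the minima at the two ends of the path at B3LYP-D3(BJ)/def2-SVP in the gas phase. The single-point energies have a -0.6 kcal/mol reaction energy in electronic energy between the minima at the two ends of the path at ωB97M-V/def2-TZVP//B3LYP-D3(BJ)/def2-SVP in the gas phase. The balance also stands at a -2.4 kcal/mol reaction energy in electronic energy between the separate, relaxed molecules of the two sides at ωB97M-V/def2-TZVP//B3LYP-D3(BJ)/def2-SVP in the gas phase. The blind forecast of -2.0 kcal/mol for the reaction energy in electronic energy between the separate, relaxed molecules of the two sides at ωB97M-V/def2-TZVP//B3LYP-D3(BJ)/def2-SVP in the gas phase came out 0.4 kcal/mol too high, which counts as a hit.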